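Bonds to make and break in `[H]/N=[C:3](\NN)[CH2:8][NH:7][CH:1]=O>>[NH:7]=[CH2:8].[H]/N=[C:3](\NN)[CH:1]=O`: C3-C1 forms, C8-C3 breaks, N7-C1 breaks, and C8-N7 rises to a double bond.

Reading the reactant along its chain: C3 carries the imine nitrogen, the terminal two-nitrogen chain and the methylene carbon C8. C8 is bonded to N7, and N7 carries the formyl carbon C1 with its oxygen. On the product side, C8 and N7 leave as `[CH2:8]=[NH:7]`, and C1 is bonded directly to C3 in `[H]/N=[C:3](/[CH:1]=O)NN`. So the formyl group ends up on C3, and one molecule becomes two. The imine nitrogen and the two-nitrogen chain stay on C3 on both sides of the arrow. At the saddle point the reacting atoms, C1, C3, C8 and N7, form a ring of four atoms.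

The saddle point and the minima on both sides were optimised at B3LYP-D3(BJ)/def2-SVP. Each other level in these notes is a single point on those geometries.

What I want to pin down: how high is the saddle point above the reactant, what is the energy difference between the two minima, and by how much does each number differ from one level to the next?

Convention for everything below: barriers are counted from the minimum at the reactant end of the path; unless something else is named they are given in electronic energy, in the gas phase, at B3LYP-D3(BJ)/def2-SVP.

The starting entry for all the shifts: the calculation gives a barrier of 93.3 kcal/mol in electronic energy above the minimum at the reactant end of the path at B3LYP-D3(BJ)/def2-SVP in the gas phase. The second number to keep is a reaction energy in electronic energy between the minima at the two ends of the path at B3LYP-D3(BJ)/def2-SVP in the gas phase that comes to 31.3 kcal/mol.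

Now the single points, one level at a time. The first of them gives a barrier of 94.5 kcal/mol in electronic energy above the minimum at the reactant end of the path at B3LYP/def2-SVP//B3LYP-D3(BJ)/def2-SVP in the gas phase. Beside it stands a reaction energy in electronic energy between the minima at the two ends of the path at B3LYP/def2-SVP//B3LYP-D3(BJ)/def2-SVP in the gas phase that comes to 31.0 kcal/mol. Going from B3LYP-D3(BJ)/def2-SVP to B3LYP/def2-SVP//B3LYP-D3(BJ)/def2-SVP, in electronic energy in the gas phase, raises the barrier, counted from the minimum at the reactant end of the path, by 1.2 kcal/mol.

The two remaining levels share one basis set. What comes out of M06-2X/def2-TZVP? Here the calculation has a barrier of 95.7 kcal/mol in electronic energy above the minimum at the reactant end of the path at M06-2X/def2-TZVP//B3LYP-D3(BJ)/def2-SVP in the gas phase. Alongside comes a reaction energy in electronic energy between the minima at the two ends of the path at M06-2X/def2-TZVP//B3LYP-D3(BJ)/def2-SVP in the gas phase that comes to 31.7 kcal/mol. Going from B3LYP-D3(BJ)/def2-SVP to M06-2X/def2-TZVP//B3LYP-D3(BJ)/def2-SVP, in electronic energy in the gas phase, raises the barrier, counted from the minimum at the reactant end of the path, by 2.4 kcal/mol.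

And ωB97M-V/def2-TZVP? This single point yields a barrier of 95.7 kcal/mol in electronic energy above the minimum at the reactant end of the path at ωB97M-V/def2-TZVP//B3LYP-D3(BJ)/def2-SVP in the gas phase. For the minima it yields a reaction energy in electronic energy between the minima at the two ends of the path at ωB97M-V/def2-TZVP//B3LYP-D3(BJ)/def2-SVP in the gas phase that comes to 30.6 kcal/mol. Going from B3LYP-D3(BJ)/def2-SVP to ωB97M-V/def2-TZVP//B3LYP-D3(BJ)/def2-SVP, in electronic energy in the gas phase, raises the barrier, counted from the minimum at the reactant end of the path, by 2.3 kcal/mol.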